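The forecaster pictured the step as an interchange of two oxygen substituents between neighbouring carbons. It reasoned that the methoxy oxygen and the hydroxyl oxygen would move in opposite directions over the same carbon-carbon bond, and that both oxygens would bridge the two carbons at the saddle point. The forecaster argued that two strong carbon-oxygen bonds would have to be stretched at once, and that nothing in the medium would ease this. The forecaster thought that the second hydroxyl group on one carbon and the methyl group on the other would help only slightly, by stabilising some positive character. It reasoned that oxygen lone pairs should make poor bridges, so a very high barrier was expected. On the energy balance, the forecaster judged that both sides would profit alike from two oxygens on one carbon, so the overall change in energy should be small. The forecaster concluded that a step close to thermoneutral with a tight four-centre bridge should have a central transition state. For the two partial bonds at the carbon that bears the extra hydroxyl group, the forecaster assumed the stretched lengths typical of bridged arrangements. It expected the forming bond there to be slightly longer than the breaking one, since the hydroxyl oxygen was thought to be the later-arriving partner.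

The drawn structures can be read directly. The reactant is `C[O:9][C@@H:5](O)[C@H:2](C)[OH:7]`. In it C5 carries the methoxy oxygen O9 and an unlabelled hydroxyl group, and C2 carries a methyl group and the hydroxyl oxygen O7. The product is `C[O:9][C@H:2](C)[CH:5](O)[OH:7]`. There O9 sits on C2, and C5 carries two hydroxyl groups, one of them O7. Four bonds change between the two pictures. C5-O7 forms and C2-O9 forms. C5-O9 breaks and C2-O7 breaks. The bond between C2 and C5 is drawn single on both sides. The four reacting atoms C5, O9, C2 and O7 form a ring of four atoms at the transition state.

The energies are electronic energies at B3LYP-D3/TZVP in the gas phase, each side as the set optimised it: the energies and the saddle point come from the RGD1 data set, which assigned the saddle point to this reaction with a trained classifier and reports no path followed from it at a DFT level. Ours are the bond orders (Wiberg, IAO basis) and the IAO charges, at B3LYP-D3(BJ)/def2-SVP on the set's geometries.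

The geometry of the four-membered ring comes next. The calculation gives C5-O7 at 2.01 Å and C2-O9 at 1.99 Å and C5-O9 at 2.04 Å and C2-O7 at 1.97 Å at the transition state. At C5 the calculation gives a bond order of 0.32 for C5-O7 and a bond order of 0.28 for C5-O9. At C2 it gives a bond order of 0.35 for C2-O9 and a bond order of 0.38 for C2-O7. Each bond order can be set against the change that the bond undergoes between reactant and product. For the two forming bonds: C5-O7 has made 31% of its change in bond order, and C2-O9 has made 36% of its change in bond order. For the two breaking bonds: C5-O9 has made 71% of its change in bond order, and C2-O7 has made 63% of its change in bond order. Over the whole ring, the four forming and breaking bonds have made 50% of their change in bond order on average. The calculation also assigns a synchronicity of 0.77 at the transition state. The charges describe how the electrons are shared in the ring. The carbons carry 0.28 e on C5 at the transition state and 0.11 e on C2. The oxygens carry -0.56 e on O9 and -0.69 e on O7.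

The energies come after the geometry. The calculation gives a barrier of 78.5 kcal/mol above the reactant. Between the two sides it gives a reaction energy that comes to -1.9 kcal/mol. For the back reaction it gives an 80.3 kcal/mol reverse barrier above the product.

The verdicts can now be taken item by item. On the height of the saddle point: the blind forecast of 50.0 kcal/mol for the barrier came out 28.5 kcal/mol too low. On the position of the saddle point between the two sides: the blind forecast that the transition state would be central holds: this is a central transition state. On the forming bond at C5: the blind forecast of 2.05 Å for C5-O7 at the transition state came out 0.04 Å too long, which counts as a hit. On the breaking bond at C5: the forecast of 2.00 Å for C5-O9 came out 0.04 Å too short, which counts as a hit.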